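How far does the barrier of this step depend on the kind of calculation, and what do I allow for on the next step of its class?

Begin with the two molecules and the groups on their reacting atoms, as drawn: `CC[CH:9]=[C:4]=O.CCO[CH:7]=[CH2:1]>>CCO[C@@H:7]1[C@H:9](CC)[C:4](=O)[CH2:1]1`. The step drawn here, read from left to right, is a [2+2] cycloaddition of a ketene with an alkene to a cyclobutanone.

The ketene is `CC[CH:9]=[C:4]=O`. Its two adjacent double bonds run from C9 through C4 to the oxygen. C9 carries an ethyl group and one hydrogen, while C4 is bonded only to C9 and that oxygen. The alkene is `CCO[CH:7]=[CH2:1]`, and its double bond joins C7 to C1. C7 carries an ethoxy group, attached through its oxygen, and one hydrogen. C1 is a methylene end with two hydrogens and no other group.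

Four carbons take part, two from each molecule. C9 of the ketene pairs with C7 of the alkene, and the new bond C9-C7 forms. C4 of the ketene pairs with C1 of the alkene, and the new bond C4-C1 forms. In the same step, C9-C4 drops to a single bond, and C1-C7 drops to a single bond. The carbon-oxygen double bond at C4 is still there in the drawn product.

That product is `CCO[C@@H:7]1[C@H:9](CC)[C:4](=O)[CH2:1]1`. What is new in it is a four-membered carbon ring with a ketone at C4. The ring carbons C7 and C9 now bear the ethoxy and ethyl groups, and each is drawn with a defined configuration.

The geometries come from B3LYP-D3(BJ)/def2-SVP; the barriers, electronic energies in the gas phase, count from the separated molecules. +2.1 kcal/mol: by so much this step's barrier moves from B3LYP-D3(BJ)/def2-SVP, 13.2 kcal/mol, to B3LYP-D3(BJ)/def2-TZVP, 15.3 kcal/mol. Its class, 86 steps computed alike, has a median of +2.9 kcal/mol for that change, with eight of ten from +2.0 kcal/mol to +4.0 kcal/mol: this step lies inside that span. Add the class's median to a barrier at B3LYP-D3(BJ)/def2-SVP: in eight of ten or more of these steps the sum lay within 1.1 kcal/mol of the barrier at B3LYP-D3(BJ)/def2-TZVP; on a next step of the class allow for as much. For this step too the sum came within the allowance: 16.1 kcal/mol, 0.8 kcal/mol from its barrier at B3LYP-D3(BJ)/def2-TZVP.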